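In `CC([CH:1]=[O:7])[CH:3](O)[OH:5]>>CC([CH2:1][OH:7])[C:3](O)=[O:5]`, the reactant is a three-carbon chain with a methyl group on its middle carbon, an aldehyde group at one end and two hydroxyl groups on the carbon at the other end. The steps classed with this one are steps that start from one molecule, taken from two public data sets and computed anew; they share one pattern of bonds with it: a carbon-hydrogen bond forms, a hydrogen-oxygen bond forms, a carbon-hydrogen bond breaks, a hydrogen-oxygen bond breaks, a carbon-oxygen single bond becomes a double bond and a carbon-oxygen double bond becomes a single bond. Membership goes by the changing bonds and by which of them share an atom, not by what else the molecule bears; the largest member has 10 non-hydrogen atoms. The aldehyde carbon C1 bears one hydrogen and is joined by a double bond to O7. C3 bears H3 and the two hydroxyl groups; the oxygen of one is O5, and its hydrogen is H5. H3 passes from C3 to C1: C3-H3 breaks and C1-H3 forms. H5 passes from O5 to O7: O5-H5 breaks and O7-H5 forms. In the same step C3-O5 rises to a double bond and C1-O7 drops to a single bond. At the saddle point the reacting atoms form a ring of six atoms. The product is a carboxylic acid with O5 as the new carbonyl oxygen on C3, and a primary alcohol in which C1 bears the former H3 and O7 bears the former H5. On geometries from B3LYP-D3(BJ)/def2-SVP throughout: electronic energies in the gas phase, with barriers from the minimum at the reactant end of the path. The barrier of this step: 47.4 kcal/mol at B3LYP-D3(BJ)/def2-SVP; 52.0 kcal/mol at ωB97M-V/def2-TZVP; the move, +4.6 kcal/mol. Of its class 80 steps are computed alike: for them that move has a median of +3.2 kcal/mol, and eight of ten lie between +1.9 kcal/mol and +5.4 kcal/mol: this step lies inside that span. For a next step computed alike expect the barrier at ωB97M-V/def2-TZVP within 2.2 kcal/mol of its barrier at B3LYP-D3(BJ)/def2-SVP plus the class's median: eight of ten or more of the counted steps lay inside. For this step the sum of 47.4 kcal/mol and the median is 50.6 kcal/mol; the barrier at ωB97M-V/def2-TZVP is 52.0 kcal/mol, 1.4 kcal/mol away, within the allowance; without the median the distance is 4.6 kcal/mol. The 80 steps counted include this step.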